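The ring in which the bonds change has six reacting atoms at the saddle point, and I read them off the step as drawn: `COC(=O)[C:4]1=[CH:1][CH:5]=[CH:8]C1.FC[CH:9]=[O:3]>>COC(=O)[C@@:4]12C[C@@H:8]([CH:5]=[CH:1]1)[O:3][C@H:9]2CF`. They are C4, C1, C5, C8, O3 and C9. The step drawn here, read from left to right, is a hetero-Diels-Alder reaction of a diene with a heterodienophile.

I go through the structures. The diene `COC(=O)[C:4]1=[CH:1][CH:5]=[CH:8]C1` carries the ester group on C4, and its other end is C8. A methylene carbon links C8 back to C4 in a five-membered ring. The other molecule, `[O:3]=[CH:9]CF`, brings C9 and O3, with the fluoromethyl group on C9. Two bonds form: C4-C9 and C8-O3. C9-O3 drops to a single bond. C4-C1 drops to a single bond. C5-C8 drops to a single bond. C1-C5 rises to a double bond.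

Now the calculation. The saddle point is endo, with the ester's carbonyl group s-trans to the reacting C4-C1 double bond. I take its geometry, and the minima on both sides, from an optimisation at B3LYP-D3(BJ)/def2-SVP in the gas phase. Every other level is a single point on those geometries. How high is the barrier? How far does that number differ from level to level? I keep both questions open for now. Energies are given in electronic energy at B3LYP-D3(BJ)/def2-SVP in the gas phase and a barrier is counted from the separated molecules, unless something else is named.

I take the shifts one at a time, and I begin with the dispersion term. At B3LYP-D3(BJ)/def2-SVP, in electronic energy, the D3(BJ) dispersion term lowers the barrier, counted from the separated molecules, by 8.4 kcal/mol. Next, a level with that term left out and another basis set. Set against B3LYP-D3(BJ)/def2-SVP, B3LYP/6-31G(d)//B3LYP-D3(BJ)/def2-SVP raises the barrier, counted from the separated molecules, by 8.0 kcal/mol; both barriers are in electronic energy in the gas phase. Then the dispersion term stays and only the basis set changes. Set against B3LYP-D3(BJ)/def2-SVP, B3LYP-D3(BJ)/def2-TZVP//B3LYP-D3(BJ)/def2-SVP raises the barrier, counted from the separated molecules, by 5.9 kcal/mol; both barriers are in electronic energy in the gas phase. Now the basis set stays and the functional changes. Set against B3LYP-D3(BJ)/def2-SVP, PBE0-D3(BJ)/def2-SVP//B3LYP-D3(BJ)/def2-SVP lowers the barrier, counted from the separated molecules, by 2.9 kcal/mol; both barriers are in electronic energy in the gas phase. Last, a level that differs in functional and basis set alike. Set against B3LYP-D3(BJ)/def2-SVP, M06-2X/6-311+G(d,p)//B3LYP-D3(BJ)/def2-SVP raises the barrier, counted from the separated molecules, by 3.2 kcal/mol; both barriers are in electronic energy in the gas phase.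

Now the barriers themselves, in the same order. I start from the geometry's own level, with a barrier that comes to 13.1 kcal/mol above the separated molecules, in electronic energy at B3LYP-D3(BJ)/def2-SVP in the gas phase. Beside it I set a barrier that comes to 21.5 kcal/mol above the separated molecules, in electronic energy at B3LYP/def2-SVP//B3LYP-D3(BJ)/def2-SVP in the gas phase. Then I note a barrier that comes to 21.1 kcal/mol above the separated molecules, in electronic energy at B3LYP/6-31G(d)//B3LYP-D3(BJ)/def2-SVP in the gas phase. Next stands a barrier that comes to 19.0 kcal/mol above the separated molecules, in electronic energy at B3LYP-D3(BJ)/def2-TZVP//B3LYP-D3(BJ)/def2-SVP in the gas phase. After that I have a barrier that comes to 10.2 kcal/mol above the separated molecules, in electronic energy at PBE0-D3(BJ)/def2-SVP//B3LYP-D3(BJ)/def2-SVP in the gas phase. I close the series with a barrier that comes to 16.3 kcal/mol above the separated molecules, in electronic energy at M06-2X/6-311+G(d,p)//B3LYP-D3(BJ)/def2-SVP in the gas phase.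

One question remains. What separates the two molecules from the product? I go through the levels once again in that order. I start with a reaction energy of -9.5 kcal/mol between the separate, relaxed molecules of the two sides, in electronic energy at B3LYP-D3(BJ)/def2-SVP in the gas phase. Beside it I set a reaction energy of -1.5 kcal/mol between the separate, relaxed molecules of the two sides, in electronic energy at B3LYP/def2-SVP//B3LYP-D3(BJ)/def2-SVP in the gas phase. Then I note a reaction energy of -1.5 kcal/mol between the separate, relaxed molecules of the two sides, in electronic energy at B3LYP/6-31G(d)//B3LYP-D3(BJ)/def2-SVP in the gas phase. Next stands a reaction energy of -1.5 kcal/mol between the separate, relaxed molecules of the two sides, in electronic energy at B3LYP-D3(BJ)/def2-TZVP//B3LYP-D3(BJ)/def2-SVP in the gas phase. After that I have a reaction energy of -17.6 kcal/mol between the separate, relaxed molecules of the two sides, in electronic energy at PBE0-D3(BJ)/def2-SVP//B3LYP-D3(BJ)/def2-SVP in the gas phase. I finish with a reaction energy of -11.8 kcal/mol between the separate, relaxed molecules of the two sides, in electronic energy at M06-2X/6-311+G(d,p)//B3LYP-D3(BJ)/def2-SVP in the gas phase.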